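`C[C:8]1=[C:9](c2ncco2)[CH2:1][C:3](=[O:4])[CH2:2]1>>C[C:8]([C:9](c1ncco1)=[CH2:1])=[CH2:2].[C-:3]#[O+:4]`

`C[Si](C)(C)C[C:9]1=[C:8](C)[CH2:2][C:3](=[O:4])[CH2:1]1>>C[Si](C)(C)C[C:9]([C:8](C)=[CH2:2])=[CH2:1].[C-:3]#[O+:4]`

Read from left to right, both reactions drawn here are of one class: each is a cheletropic loss of carbon monoxide from a cyclic ketone to a diene.

One group separates the two structures: C9 carries an oxazol-2-yl ring in the oxazol-2-yl member and a (trimethylsilyl)methyl group in the (trimethylsilyl)methyl member. The oxazole ring joins C9 through its carbon between nitrogen and oxygen; the other group joins C9 through a methylene carbon bearing silicon and its three methyl groups. Each starting material is a five-membered cyclic ketone with one double bond in the ring. Going round that ring, the atoms run C3, C1, C9, C8, C2 and back to C3, with O4 as the carbonyl oxygen on C3 and a methyl group on C8. In both reactions, C1-C3 and C2-C3 break, and the ring opens. C1-C9 and C8-C2 each rise to a double bond, C3-O4 rises to a triple bond, and C9-C8 drops to a single bond. The changed group therefore sits on an atom that loses no bond outright, and right next to C1, a carbon that parts from C3. The products are carbon monoxide, made of C3 and O4, and an open-chain diene with methylene ends C1 and C2, still bearing the methyl group on C8 and the member's group on C9.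

The two barriers have one kind of zero: the reactant at its lowest located minimum; the numbers compared are barriers at B3LYP-D3(BJ)/def2-SVP in the gas phase; at 1.0 kcal/mol or less a gap counts as too close to call; both kinds of energy are asked on one set of geometries, optimised at B3LYP-D3(BJ)/def2-SVP, with the harmonic frequencies from there; for the free energies every molecule counts as an ideal gas at 1 atm and 298.15 K.

In electronic energy, the oxazol-2-yl member has a barrier of 56.8 kcal/mol and the (trimethylsilyl)methyl member one of 55.4 kcal/mol: the (trimethylsilyl)methyl member has the lower one, by 1.4 kcal/mol.

In free energy one finds a barrier of 54.2 kcal/mol for the oxazol-2-yl member and of 53.9 kcal/mol for the (trimethylsilyl)methyl member, a gap of 0.3 kcal/mol: too close to call.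

The barriers move by -2.6 kcal/mol for the oxazol-2-yl member and by -1.5 kcal/mol for the (trimethylsilyl)methyl member between electronic energy and free energy; with its sign, as the (trimethylsilyl)methyl member's barrier less the oxazol-2-yl member's, the gap reads -1.4 kcal/mol and then -0.3 kcal/mol: a move of 1.1 kcal/mol.

Among 320 counted pairs that 264 reactions of the class form, a gap moves by 0.3 kcal/mol in the median where a barrier moves by 3.0 kcal/mol (sizes alone), and by 0.8 kcal/mol or less in eight pairs of ten; where the gap is called in electronic energy, in 131 pairs, the order holds in free energy in 111, turns in none and is too close to call in 20; this pair is among those counted.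

For a further pair of this class, the gap in free energy is estimated as the gap in electronic energy, plus or minus 0.8 kcal/mol in eight cases of ten; a barrier by itself moves by 3.0 kcal/mol in the median, at least twice as far as a gap (0.3 kcal/mol); how true the harmonic treatment is lies outside these numbers.

This pair's gap moves by 1.1 kcal/mol, beyond the 0.8 kcal/mol that eight of ten keep; the (trimethylsilyl)methyl member has the lower barrier in electronic energy; in free energy the two are too close to call.

How often such an estimate holds was counted on some computed cases of the class; for further cases it may hold less often.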